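`CO[C@@:7]12[CH:5]=[CH:10][C@@H:11]([O:2][C:3]1=O)[C:8](C(F)(F)F)=[CH:4]2`

On the bridgehead carbon C7 of the reactant `CO[C@@:7]12[CH:5]=[CH:10][C@@H:11]([O:2][C:3]1=O)[C:8](C(F)(F)F)=[CH:4]2` sits a methoxy group, and the opposite bridgehead carbon C11 bears a hydrogen. The trifluoromethyl group stands on C8, which is bonded to C11 and joined by a double bond to C4, and C4 is bonded to C7. A second carbon-carbon double bond, C5-C10, links C5 on the side of C7 to C10 on the side of C11. The third bridge is the lactone unit: the carbonyl carbon C3 is bonded to C7, and the ring oxygen O2 is bonded to C11 and to C3. The step as drawn is `CO[C@@:7]12[CH:5]=[CH:10][C@@H:11]([O:2][C:3]1=O)[C:8](C(F)(F)F)=[CH:4]2>>CO[c:7]1[cH:5][cH:10][cH:11][c:8](C(F)(F)F)[cH:4]1.O=[C:3]=[O:2]`. As drawn, from left to right, this step is a retro-Diels-Alder loss of carbon dioxide from the bicyclic adduct of a 2-pyrone and an alkyne. C7-C3 and C11-O2 break. C3 and O2 leave as carbon dioxide, and C4, C5, C7, C8, C10 and C11 end up in a benzene ring.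

The forecaster reasoned that this extrusion should pass through a single transition state with no intermediate, so the path would run in one stage. The forecaster expected C11-O2 to stretch ahead of C7-C3. Loosening C11-O2 would build a delocalized system on the ring and a carboxylate-like fragment on the oxygen side. The acyl fragment left on C3 would be a poor charge acceptor. The product side should be strongly stabilized by the new ring and the release of a small molecule, so the transition state should lie early. The forecaster judged that the same payoff would keep the barrier below that of a plain cycloreversion.

For the energies that come next, unless something else is named, an energy here is an electronic energy at B3LYP-D3(BJ)/def2-SVP in the gas phase, and a barrier is counted from the minimum at the reactant end of the path. By bond order is meant the Wiberg bond order in the IAO basis. Where does the transition state lie? The transition state lies at 33% of the stretch of the path in which the bonds change. At this saddle point attention goes to C7-C3 and C11-O2: at 33% of the stretch of the path in which the bonds change the electronic energy at B3LYP-D3(BJ)/def2-SVP in the gas phase is 12.6 kcal/mol above the minimum at the reactant end of the path, with C7-C3 at 1.83 Å (bond order 0.55), C11-O2 at 1.83 Å (0.51). The blind forecast that the transition state would be early holds: the two breaking bonds have made 39% of their change in bond order at the transition state, on average: by that measure (under 40% early, over 60% late) it is early; where it lies on the way, in per cent of the stretch, is another measure.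

How high is the climb? The calculation gives a barrier of 17.5 kcal/mol in electronic energy above the minimum at the reactant end of the path at ωB97M-V/def2-TZVP//B3LYP-D3(BJ)/def2-SVP in the gas phase. Beside it stands a barrier of 12.6 kcal/mol in electronic energy above the minimum at the reactant end of the path at B3LYP-D3(BJ)/def2-SVP in the gas phase. The blind forecast of 26.0 kcal/mol for the barrier in electronic energy above the minimum at the reactant end of the path at B3LYP-D3(BJ)/def2-SVP in the gas phase came out 13.4 kcal/mol too high.

Do the two breaking bonds change together or one after the other? C7-C3 is half changed at 44% of the stretch of the path in which the bonds change, and C11-O2 is half changed at 38% of that stretch. The blind forecast that C11-O2 would change before C7-C3 along the path has the numbers leaning in its favor: they put C11-O2 ahead, though not by enough on every measure for a firm call. The forecast that the path would run in one stage holds: along the path the bonds change in one stage.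

The bonds C7-C3 and C11-O2 come up again on the product side of the saddle point: at 95% of the stretch of the path in which the bonds change the electronic energy at B3LYP-D3(BJ)/def2-SVP in the gas phase is 27.7 kcal/mol below the minimum at the reactant end of the path, with C7-C3 at 2.38 Å (bond order 0.07), C11-O2 at 2.28 Å (0.04). At 95% of that stretch the path is not yet at its end: the energy there lies 32.4 kcal/mol above the minimum at the product end of the path. The whole step has a reaction energy of -60.1 kcal/mol in electronic energy between the minima at the two ends of the path at B3LYP-D3(BJ)/def2-SVP in the gas phase.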